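The ring of atoms in which the bonds change, five of them at the saddle point, can be read off the labels of the reaction as drawn: `C[Se@@:1]([CH2:8][C:3](c1ccncc1)=[CH2:4])=[O:7]>>C[Se:1][O:7][CH2:4][C:3](c1ccncc1)=[CH2:8]`. As drawn, from left to right, this step is a [2,3]-sigmatropic rearrangement of an allylic sulfoxide or selenoxide (the Mislow-Evans type). Start with the left side, the way a chemist reads a bottle label. The reactant is a selenoxide. Se1 carries three groups: a methyl group, the oxygen O7, drawn with a double bond, and the methylene carbon C8. C8 is joined to C3, and C3 is joined by a double bond to the methylene end C4. So the allyl unit runs C8, C3, C4, with selenium on one end and a bare methylene on the other. Selenium carries a stereo mark in the drawing of the reactant.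

Now the right side. The product is an allylic selenenate. The methyl group is still on Se1, Se1 is joined to O7 by a single bond, and O7 is joined to C4. The allyl unit has swapped its ends: C4 is now the saturated methylene that carries oxygen, and C8 is the bare methylene of the alkene. Selenium carries no stereo mark in the product.

Going round the ring, five bonds change in this one step. C4-O7 forms, tying oxygen to the other end of the allyl unit. C8-Se1 breaks, and that end of the allyl unit comes free of selenium. C3-C8 rises to a double bond, and C4-C3 drops to a single bond. Se1-O7 drops to a single bond, and these two atoms stay bonded on both sides of the arrow. One bond forms and one breaks, then, and the other three only change order.

What does this step carry at the reacting atoms? The central carbon C3 bears a pyridine ring, joined through the ring carbon opposite the nitrogen. That ring stays on C3 on both sides of the arrow, and C3 is an alkene carbon on both sides. The pyridine nitrogen is outside the reacting atoms. C4 and C8 each bear two hydrogens and nothing else beyond the allyl unit. Se1 bears the methyl group.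

Counted from the minimum at the reactant end of the path, the energies are electronic, at B3LYP-D3(BJ)/def2-SVP in the gas phase; how far a bond has come is measured by the share made of its change in Wiberg bond order from end to end of the path. 8.4 kcal/mol is the barrier, -19.2 kcal/mol the reaction energy. At the saddle point C4-O7 measures 2.08 Å (bond order 0.35) and C8-Se1 measures 2.45 Å (bond order 0.45). There the two forming and breaking bonds have come 39% of their way on the mean; in its class, 43 steps computed alike, the median is 45% and eight of ten lie between 39% and 48%: this step lies at the lower edge of that span, within a point of its end. Up to a reaction energy of -10.6 kcal/mol, their median, these steps make up the more downhill half, with saddle points at a median of 42%; the other half at 47%: in this class the bonds have come less far at the saddle points of the more downhill steps; this step is of the more downhill half. From class to class: of the 116 classes computed alike, the third whose median reaction energies are the most downhill (-107.7 kcal/mol to -31.9 kcal/mol) has its classes' saddle points at a median of 27%, the middle third 40%, the third at the uphill end (-6.0 kcal/mol to +37.8 kcal/mol) 51%; this step's class, at -10.6 kcal/mol, is of the middle third; for related steps textbooks know this direction, the more downhill the earlier the saddle point, as the Hammond postulate. Within 6 points of the median of this step's class: there lie eight of ten or more of its steps, and so much a next step of the class has to allow for; less far the more downhill that next step is. B3LYP-D3(BJ)/def2-SVP puts this step's reaction energy too low: on the same geometries ωB97M-V/def2-TZVP gives -14.6 kcal/mol. ωB97M-V/def2-TZVP also gives this step a barrier of 15.9 kcal/mol, though it may overshoot there. At ωB97M-V/def2-TZVP the median reaction energy for this step's class would be about -2 kcal/mol in place of -10.6 kcal/mol.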